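For the step `c1c(c(OC)c(c(/[CH:6]=[CH:7]/C(=O)O[C@@H]2O[C@H](C(=O)O)[C@H]([C@H](O)[C@H]2O)O)c1OC)OC)OC.[cH:9]1o[cH:4][cH:8][cH:3]1>>[C@@H]1(O)[C@@H](O)[C@H](OC([C@@H:7]2[C@@H:9]3O[C@H:4]([C@H:6]2c2c(c(OC)c(cc2OC)OC)OC)[CH:8]=[CH:3]3)=O)O[C@@H]([C@H]1O)C(=O)O` the forecaster judged the furan a poor diene. The forecaster was given the drawings, the changing bonds, the method and the questions, and no number. It reasoned that reaction would sacrifice the aromatic stabilization of the furan.

Which bonds change as drawn? C6-C4 and C7-C9 form. C6-C7 becomes a single bond, C4-C8 and C3-C9 drop to single bonds, and C8-C3 turns into a double bond. In the product the oxygen of the furan bridges C4 and C9.

Read left to right, the step is a Diels-Alder reaction.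

How high should the barrier be? The forecaster judged the alkene only moderately activated. The ester group on C7 should lower its acceptor orbital. The forecaster thought the electron-rich ring on C6 would counteract this by pushing density into the alkene. The conjugation of that ring should also be given up as C6 pyramidalizes. The two ortho methoxy groups might reduce this penalty by twisting the ring out of plane. The forecaster expected dispersion attraction with the large substrate to offset part of the cost.

Which new bond should be the tighter one at the saddle point? Electronic polarization alone would favour early bonding at C6, since the ester should make it the electrophilic end. The forecaster thought the aryl group would weaken this polarization, and its size should keep C4 farther away. C7 should approach C9 more closely, and the aryl ring could stabilize developing charge at C6. The forecaster concluded that C7-C9 would be slightly shorter than C6-C4 in a mildly asynchronous transition state.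

Now the height of the barrier. A neural network potential named OrbMol v2 yielded energies and geometries. The potential approximates ωB97M-V/def2-TZVPD. Energies and geometries both include a correction from a small network taught on similar steps at the potential's target DFT level. Barriers count from the separated molecules, in gas-phase electronic energy. The computation gives a barrier that comes to 19.9 kcal/mol. The blind guess of 23.5 kcal/mol for the barrier lies 3.6 kcal/mol over the calculated value. One starting conformer lies behind the barrier.

And what of the two sides of the step? They differ by an energy of reaction of -8.7 kcal/mol between the isolated, relaxed molecules of the two sides.

How far have the bonds changed at the transition state? GFN2-xTB supplied both the charges and the Wiberg bond orders. The two new bonds show a bond order of 0.40 for C6-C4 at the saddle point and a bond order of 0.34 for C7-C9. The alkene bond of the substrate carries a bond order of 1.37 for C6-C7. Around the ring of the furan the optimised structure has a bond order of 1.28 for C4-C8, a bond order of 1.56 for C8-C3 and a bond order of 1.31 for C3-C9.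

What remains is the distance across each new bond. The product has a C6-C4 length of 1.57 Å at the path's end and C7-C9 at 1.57 Å at the end of the path. The saddle point has C6-C4 at 2.04 Å. The forecast of 2.20 Å for C6-C4 is 0.16 Å longer than the calculated value. Across the other new bond the saddle point has C7-C9 at 2.15 Å at the saddle. The guess of 2.12 Å for C7-C9 is 0.03 Å shorter than the calculated value. The forecast that C7-C9 would be shorter than C6-C4 at the saddle point did not hold. The carbonyl group on the alkene lies away from the diene (exo), and the other approach is not told here.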